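The bonds to be made and broken in `C[N:7]([CH2:4][CH:6]=[CH2:9])[C:5](C#N)=[CH2:8]>>C/[N:7]=[C:5](\C#N)[CH2:8][CH2:9][CH:6]=[CH2:4]` are two: C8-C9 forms between two terminal methylene carbons, and N7-C4 breaks at the nitrogen. The reactant is a tertiary amine whose nitrogen, N7, bears a methyl group, an allyl group attached through C4, and a vinyl group attached through C5. In the allyl group, C4 is a methylene carbon joined to C6, and C6 carries the double bond to C9. In the vinyl group, C5 carries the cyano group and the double bond to C8. The atoms C8, C5, N7, C4, C6 and C9 run as one chain of six atoms, and the new bond joins its two ends. At the saddle point they form a ring of six atoms in the chair shape. The product is an imine: C5-N7 rises to a double bond and C8-C5 drops to a single bond; C4-C6 rises to a double bond and C6-C9 drops to a single bond, which leaves C4 as a terminal methylene carbon.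

30 reactions that we have computed ourselves make up a card (the numbers of one class's reactions, counted together) of this reaction's class: each is, as drawn, a Claisen-type [3,3]-sigmatropic rearrangement of an allyl vinyl or allyl aryl ether, sulfide or amine; without exception they start from an N-allyl-N-methyl enamine with a group on the vinyl carbon that bears nitrogen; of each the card counts the path that passes through a chair-shaped saddle point and forms the new stereogenic double bond in the (Z) form. The setting: electronic energy, ωB97M-V/def2-TZVP//B3LYP-D3(BJ)/def2-SVP, the gas phase; a barrier is measured from the minimum at the reactant end of the path. The card's barriers have a median of 34.9 kcal/mol; eight of ten lie between 32.8 kcal/mol and 39.0 kcal/mol. The card checks itself: one member is left out and estimated by the median of the rest, and so each in turn; the mean miss is 2.3 kcal/mol, and for 53% of the members the estimate comes within two kcal/mol. Made without this reaction, the estimate is 34.8 kcal/mol. The calculation on this reaction itself puts the barrier at 36.4 kcal/mol. Held against the range that eight in ten of the card's barriers fill, this barrier lies inside it. The estimate missed by 1.6 kcal/mol, too low; that is smaller than the card's mean error of 2.3 kcal/mol. At the saddle point, eight of ten of the card's reactions show C8-C9 at 2.08 Å to 2.20 Å; estimate 2.17 Å, calculation 2.11 Å; eight of ten of the card's reactions show N7-C4 at 1.90 Å to 1.97 Å; estimate 1.94 Å, calculation 1.92 Å.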